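`C[Si](C)(C)[c:8]1c(=O)o[cH:5][cH:1][cH:9]1.Br[C:7]#[CH:2]>>C[Si](C)(C)[C@@:8]12C(=O)O[C@@H:5]([CH:1]=[CH:9]1)[C:7](Br)=[CH:2]2`

`O=c1o[cH:5][cH:1][cH:9][c:8]1Cl.Br[C:7]#[CH:2]>>O=C1O[C@H:5]2[CH:1]=[CH:9][C@:8]1(Cl)[CH:2]=[C:7]2Br`

One class holds both reactions shown: taken from left to right as drawn, either one is a Diels-Alder reaction of a 2-pyrone with an alkyne.

Same in both members: one partner is the bromoalkyne, with bromine on C7 and hydrogen on C2, and the other is a pyrone ring running C8, C9, C1, C5, ring oxygen, carbonyl carbon. The left-hand side of the trimethylsilyl member holds the trimethylsilyl pyrone and the bromoalkyne as two separate molecules. The left-hand side of the chloro member holds the chloro pyrone and the same bromoalkyne. Each right-hand side is one bicyclic molecule: a carbon ring through C8, C9, C1, C5, C7 and C2, with the carbonyl carbon and ring oxygen as a lactone bridge between C8 and C5. Two bonds are new on the right, C8-C2 and C5-C7, and none is gone. C8-C9 and C1-C5 drop to single bonds, C9-C1 rises to a double bond, and C2-C7, triple on the left, is a double bond on the right. The one group that changes is the substituent on C8: trimethylsilyl, bound through silicon, in one member, and chlorine in the other. On the left, C8 is a ring carbon next to the carbonyl carbon and carries the group. On the right, C8 has four single bonds, to the group, the carbonyl carbon, C9 and C2. The group sits directly on C8, one end of the new bond C8-C2.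

The structures of reactants and products were optimised once, at B3LYP-D3(BJ)/def2-SVP, and both levels use them; what is compared throughout is the electronic reaction energy in the gas phase; a reaction energy is, for both members, the difference between the separate, relaxed molecules of the two sides, left-hand side subtracted from right-hand side; lower means further towards the negative; at 1.0 kcal/mol or less apart, two reaction energies are too close to call.

At B3LYP/def2-SVP the trimethylsilyl member shows a reaction energy of -30.0 kcal/mol, the chloro member one of -32.5 kcal/mol: a difference of 2.5 kcal/mol, and the chloro member lies lower.

For the reaction energy at B3LYP-D3(BJ)/def2-SVP the calculation returns -39.8 kcal/mol for the trimethylsilyl member and -40.8 kcal/mol for the chloro member, 1.0 kcal/mol from each other: no lower member is named.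

Subtracting the trimethylsilyl member's reaction energy from the chloro member's gives the energy of a formal exchange: the chloro member's reaction forwards, the trimethylsilyl member's backwards.

The shifts from B3LYP/def2-SVP to B3LYP-D3(BJ)/def2-SVP are -9.8 kcal/mol (the trimethylsilyl member) and -8.3 kcal/mol (the chloro member); that takes the difference from -2.5 kcal/mol to -1.0 kcal/mol: a change of 1.5 kcal/mol.

The count for this class covers 550 pairs built from 320 reactions: this change of level shifts a reaction energy by 8.9 kcal/mol and the difference within a pair by 1.2 kcal/mol, median sizes; in eight pairs out of ten the difference changes by at most 2.3 kcal/mol; for the 433 pairs that can be ranked at B3LYP/def2-SVP, the ranking at B3LYP-D3(BJ)/def2-SVP is the same in 377, reversed in 4 and too close to call in 52; this pair is one of the pairs counted for the class.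

For a pair of the class that was not counted, the difference at B3LYP-D3(BJ)/def2-SVP can be put equal to the one at B3LYP/def2-SVP, a rule that is off by 2.3 kcal/mol or less eight times out of ten; in 377 of the 433 ranked pairs the lower member stays the same; single reaction energies are shifted at least twice as much, 8.9 kcal/mol against 1.2 kcal/mol in the median; the 2.3 kcal/mol reflects how the differences scatter, not how accurate either level is.

This pair: a change of 1.5 kcal/mol in the difference, within the 2.3 kcal/mol that covers eight pairs in ten; and a ranking is possible at B3LYP/def2-SVP (the chloro member lower) but not at B3LYP-D3(BJ)/def2-SVP.

How often such an estimate holds was counted on some computed cases of the class; for further cases it may hold less often.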